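`Cl[C:8]#[N+:9][O-:4].N#CCOC(=O)[CH:6]=[CH2:2]`

Two bonds have to be made: C8-C2 forms and O4-C6 forms. Nothing is cut outright. I start from the two molecules, `Cl[C:8]#[N+:9][O-:4]` and `N#CCOC(=O)[CH:6]=[CH2:2]`.

I read the three-atom piece. C8 carries the chlorine and is drawn with a triple bond to N9. N9 holds the formal positive charge. O4 holds the formal negative charge. Now the alkene. C2 is the methylene end. C6 carries the ester group, and the ester oxygen goes on to a methylene with a cyano group.

I pair the ends. C8 goes to C2. O4 goes to C6. That puts the ester-bearing carbon next to the ring oxygen in `N#CCOC(=O)[C@H:6]1[O:4][N:9]=[C:8](Cl)[CH2:2]1`. I check the remaining bonds against the drawing. C8-N9 drops to a double bond. C2-C6 drops to a single bond. The formal charges on N9 and O4 are gone in the product. The product ring as drawn has five members: C6, O4, N9, C8, C2.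

At the saddle point the reacting atoms form a ring of five atoms, and the acrylate shape there is s-cis. The saddle point and the minima on both sides were optimised at B3LYP-D3(BJ)/def2-SVP in the gas phase. Every other level is a single point on those same structures.

What do I want to know? How high is the barrier at the level of the geometries? What does each of the other levels give for it? How much energy is set free at each level? By how much does each level differ from the geometry's own?

I need a convention before any energy: unless something else is named, an energy here is an electronic energy at B3LYP-D3(BJ)/def2-SVP in the gas phase, and a barrier is counted from the separated molecules.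

Barriers come now. For this step, with the saddle point and the minima on both sides kept as optimised at B3LYP-D3(BJ)/def2-SVP, the barrier in electronic energy above the separated molecules in the gas phase comes to 1.0 kcal/mol at B3LYP-D3(BJ)/def2-SVP, 5.2 kcal/mol at B3LYP/6-31G(d), 3.3 kcal/mol at B3LYP-D3(BJ)/def2-TZVP and 1.5 kcal/mol at PBE0-D3(BJ)/def2-SVP.

Next the reaction energies, level by level. I begin with the geometry's own level and find a reaction energy in electronic energy between the separate, relaxed molecules of the two sides at B3LYP-D3(BJ)/def2-SVP in the gas phase that comes to -49.4 kcal/mol. The same functional name with the other small basis yields a reaction energy in electronic energy between the separate, relaxed molecules of the two sides at B3LYP/6-31G(d)//B3LYP-D3(BJ)/def2-SVP in the gas phase that comes to -49.6 kcal/mol. With the triple-zeta basis I get a reaction energy in electronic energy between the separate, relaxed molecules of the two sides at B3LYP-D3(BJ)/def2-TZVP//B3LYP-D3(BJ)/def2-SVP in the gas phase that comes to -46.1 kcal/mol. The remaining level has a reaction energy in electronic energy between the separate, relaxed molecules of the two sides at PBE0-D3(BJ)/def2-SVP//B3LYP-D3(BJ)/def2-SVP in the gas phase that comes to -56.0 kcal/mol.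

Now the shifts in the barrier, same order of levels. Set against B3LYP-D3(BJ)/def2-SVP, B3LYP/6-31G(d)//B3LYP-D3(BJ)/def2-SVP raises the barrier, counted from the separated molecules, by 4.3 kcal/mol, both in electronic energy in the gas phase. Set against B3LYP-D3(BJ)/def2-SVP, B3LYP-D3(BJ)/def2-TZVP//B3LYP-D3(BJ)/def2-SVP raises the barrier, counted from the separated molecules, by 2.4 kcal/mol, both in electronic energy in the gas phase. Set against B3LYP-D3(BJ)/def2-SVP, PBE0-D3(BJ)/def2-SVP//B3LYP-D3(BJ)/def2-SVP moves the barrier, counted from the separated molecules, by 0.5 kcal/mol, which counts as about the same, both in electronic energy in the gas phase. Outside that comparison, ωB97M-V/def2-TZVP, which benchmarks usually find more accurate, gives this step a reaction energy of -56.9 kcal/mol on the same geometries.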